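`CC(C)/[CH:9]=[S+:4]/[O-:3].C[C:7]#[CH:5]`

Five atoms make up the ring in which the bonds change: C9, S4 and O3 from one molecule, C7 and C5 from the other. The methyl member serves as the drawn example, `CC(C)/[CH:9]=[S+:4]/[O-:3].C[C:7]#[CH:5]>>CC(C)[C@@H:9]1[S:4][O:3][CH:5]=[C:7]1C`. In `CC(C)/[CH:9]=[S+:4]/[O-:3]`, C9 is doubly bonded to a positively charged sulfur, S4, and S4 carries a negatively charged oxygen, O3. C9 also bears one hydrogen and a carbon with two methyl groups. This molecule is the same in all eight members. In `[CH:5]#[C:7]C`, C7 and C5 are joined by a triple bond, C5 is the end of the chain and bears one hydrogen, and C7 bears the group that varies.

Two bonds form in every member: C9-C7 and O3-C5. C9-S4 drops to a single bond. C7-C5 is drawn as a triple bond in the reactant and as a double bond in the ring of the product. Walking round the ring of `C[C:7]1=[CH:5][O:3][S:4][C@H:9]1C(C)C`, one passes from C9 to S4, from S4 to O3, from O3 to C5, from C5 to C7 and from C7 back to C9. All five atoms of the reacting ring stay in the product, and neither molecule loses an atom. C9 keeps its hydrogen and its branched chain, and C5 keeps its hydrogen.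

Only the group on C7 differs. It stands directly on one of the five atoms of the reacting ring, and the atom joined to C7 is a carbon in every member. The two ends of the triple bond therefore differ in all eight molecules: one bears hydrogen and the other bears the group. The atom on which the varied group stands also takes up the new bond to C9, while the end that bears hydrogen takes up the new bond to O3. The drawn structures divide the members into three groups. The methyl and ethyl members, `[CH:5]#[C:7]C` and `[CH:5]#[C:7]CC`, carry a saturated chain of one or two carbons. The difluoromethyl and trifluoromethyl members, `[CH:5]#[C:7]C(F)F` and `[CH:5]#[C:7]C(F)(F)F`, carry a single carbon with two or three fluorine atoms, and that carbon has one hydrogen in the first case and none in the second. The remaining four members carry a ring of five atoms as their group. In the 2-thienyl member, `[CH:5]#[C:7]c1cccs1`, the ring carbon joined to C7 is bonded to sulfur. In the 2-furyl member, `C#Cc1ccco1`, that carbon is bonded to oxygen. In the 3-furyl member, `C#Cc1ccoc1`, it stands one atom removed from the oxygen. In the oxazol-2-yl member, `C#Cc1ncco1`, it lies between oxygen and nitrogen. The size of the ring at the transition state separates none of the eight, for the reacting atoms form a ring of five atoms throughout.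

Two conventions apply to everything that comes next: unless something else is named, an energy here is an electronic energy at ωB97M-V/def2-TZVP on geometries from B3LYP-D3(BJ)/def2-SVP in the gas phase, and a barrier is counted from the separated molecules. Charges are IAO charges and bond orders are Wiberg bond orders in the IAO basis, at B3LYP-D3(BJ)/def2-SVP.

The drawings leave several matters open. How high is the barrier for each group? Which quantity changes from member to member along with it? How far have the two new bonds come at the transition state?

The varied group touches C7 directly, and the charge on that atom is the natural place to begin. What charge does C7 carry before the two molecules have begun to react? In rising order of the charge on C7 at the reactant end of the path: the trifluoromethyl member, -0.12 e; the difluoromethyl member, -0.09 e; the 2-furyl member, -0.06 e, and the 2-thienyl member, -0.06 e, and the oxazol-2-yl member, -0.06 e, and the 3-furyl member, -0.05 e, and the ethyl member, -0.05 e, and the methyl member, -0.04 e, about the same. With these eight values in view, the barrier can be laid against them. Across the series the barrier in electronic energy above the separated molecules at ωB97M-V/def2-TZVP//B3LYP-D3(BJ)/def2-SVP in the gas phase goes up as the charge on C7 at the reactant end of the path goes up. A line through the 8 members gives the barrier in electronic energy above the separated molecules at ωB97M-V/def2-TZVP//B3LYP-D3(BJ)/def2-SVP in the gas phase a slope of 102.8 kcal/mol per e against the charge on C7 at the reactant end of the path, with r squared 0.83 and a scatter of 1.1 kcal/mol.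

A line of this kind can be put to a test: leave one member out and ask where the others place it. The member left out here is the trifluoromethyl member. A line against the charge on C7 at the reactant end of the path that was fitted without the trifluoromethyl member puts the barrier in electronic energy above the separated molecules at ωB97M-V/def2-TZVP//B3LYP-D3(BJ)/def2-SVP in the gas phase of that member at 14.9 kcal/mol, which came out 1.3 kcal/mol too low.

Now the barriers themselves, taken in pairs across the groups drawn above. A saturated chain and a ring of sulfur and carbon make the opening pair: the barrier in electronic energy above the separated molecules at ωB97M-V/def2-TZVP//B3LYP-D3(BJ)/def2-SVP in the gas phase for the 2-thienyl member, 21.9 kcal/mol, is lower than that for the methyl member, 24.5 kcal/mol. A ring with one oxygen and a carbon bearing two fluorine atoms make the second: the barrier in electronic energy above the separated molecules at ωB97M-V/def2-TZVP//B3LYP-D3(BJ)/def2-SVP in the gas phase for the 2-furyl member, 21.6 kcal/mol, is higher than that for the difluoromethyl member, 18.6 kcal/mol. Two of the rings stand side by side in the third: the barrier in electronic energy above the separated molecules at ωB97M-V/def2-TZVP//B3LYP-D3(BJ)/def2-SVP in the gas phase for the oxazol-2-yl member, 18.2 kcal/mol, is lower than that for the 3-furyl member, 22.5 kcal/mol. For the chain of two carbons on C7, the calculation arrives at a 23.5 kcal/mol barrier in electronic energy above the separated molecules at ωB97M-V/def2-TZVP//B3LYP-D3(BJ)/def2-SVP in the gas phase for the ethyl member. The lowest barrier in electronic energy above the separated molecules at ωB97M-V/def2-TZVP//B3LYP-D3(BJ)/def2-SVP in the gas phase in the series is 16.2 kcal/mol, for the trifluoromethyl member. The eight members span a range of 8.3 kcal/mol between the lowest and the highest value of the barrier in electronic energy above the separated molecules at ωB97M-V/def2-TZVP//B3LYP-D3(BJ)/def2-SVP in the gas phase in the series.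

The next step is to look inside the transition state, at the ring of five atoms itself. Where on the way from the separated molecules to the product does it stand? The transition state is early in all eight members. How do the two new bonds compare within a single member? At the transition state of the methyl member, C9-C7 and O3-C5 are about equally far along. For the two members with fluorine on the group, at the transition state of the trifluoromethyl member, O3-C5 and C9-C7 are about equally far along, and at the transition state of the difluoromethyl member, O3-C5 and C9-C7 are about equally far along.

The distances can now be taken one bond at a time, beginning with the bond that reaches the atom bearing the group. In rising order of the length of C9-C7 at the transition state: the ethyl member, 2.26 Å, and the methyl member, 2.27 Å, about the same; the difluoromethyl member, 2.34 Å, and the trifluoromethyl member, 2.35 Å, and the 3-furyl member, 2.36 Å, about the same; the 2-furyl member, 2.41 Å, and the oxazol-2-yl member, 2.41 Å, and the 2-thienyl member, 2.43 Å, about the same. Does the C9-C7 distance at the transition state go along with the barrier here?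

Among the eight members, in twelve of the seventeen pairs that differ in both, the lower barrier in electronic energy above the separated molecules at ωB97M-V/def2-TZVP//B3LYP-D3(BJ)/def2-SVP in the gas phase goes with the longer C9-C7 distance at the transition state, in the other five with the shorter: the two do not go one way together; in five further pairs the barrier differs though that distance does not.

The second new bond is O3-C5, which reaches the end bearing hydrogen. In rising order of the length of O3-C5 at the transition state: the 2-thienyl member, 1.91 Å; the 2-furyl member, 1.98 Å, and the 3-furyl member, 1.98 Å, and the oxazol-2-yl member, 1.98 Å, about the same; the trifluoromethyl member, 2.03 Å, and the difluoromethyl member, 2.04 Å, about the same; the methyl member, 2.10 Å, and the ethyl member, 2.11 Å, about the same. Does the O3-C5 distance at the transition state go along with the barrier here?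

Among the eight members, in eleven of the nineteen pairs that differ in both, the lower barrier in electronic energy above the separated molecules at ωB97M-V/def2-TZVP//B3LYP-D3(BJ)/def2-SVP in the gas phase goes with the shorter O3-C5 distance at the transition state, in the other eight with the longer: the two do not go one way together; in three further pairs the barrier differs though that distance does not.

Next come the charges on the two carbons of the triple bond as the ring closes, in two members from different groups. The methyl member shows C7 with a charge of -0.07 e at the transition state of the methyl member, beside C5 with a charge of -0.13 e. The trifluoromethyl member shows C7 with a charge of -0.18 e at the transition state of the trifluoromethyl member, beside C5 with a charge of -0.06 e.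

The last quantity belongs to the two ends of the step as a whole, the separate molecules on one side and the ring on the other. In rising order of the reaction energy in electronic energy between the separate, relaxed molecules of the two sides at ωB97M-V/def2-TZVP//B3LYP-D3(BJ)/def2-SVP in the gas phase: the trifluoromethyl member, -61.2 kcal/mol; the oxazol-2-yl member, -59.9 kcal/mol, and the difluoromethyl member, -59.4 kcal/mol, about the same; the 2-furyl member, -55.4 kcal/mol; the 2-thienyl member, -53.2 kcal/mol, and the 3-furyl member, -52.7 kcal/mol, about the same; the ethyl member, -51.4 kcal/mol, and the methyl member, -50.9 kcal/mol, about the same. Does the reaction energy go along with the barrier here?

Among the eight members, in every pair that differs in both, the lower barrier in electronic energy above the separated molecules at ωB97M-V/def2-TZVP//B3LYP-D3(BJ)/def2-SVP in the gas phase goes with the lower reaction energy between the separate, relaxed molecules of the two sides.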